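We begin at the reactant end of the path, with the two partners as drawn on the board: `COC[C:4]#[N+:6][S-:1].C[C:9](C)=[N:7]C(F)(F)F>>COC[C:4]1=[N:6][S:1][N:7](C(F)(F)F)[C:9]1(C)C`. The left partner is a chain: a methoxymethyl group on C4, then C4 triple-bonded to N6, which bears a formal plus charge, and S1 at the terminus with a formal minus charge. The right partner has C9 carrying two methyl groups and doubly bonded to N7, and N7 carrying the trifluoromethyl group.

As drawn, from left to right, this step is a 1,3-dipolar cycloaddition of a nitrile sulfide to an imine. This way round is one of two ways in which these two partners could add; calculation alone does not settle which way such partners take in an experiment.

Now we read across the arrow. C4 and C9 are unbonded on the left and bonded on the right, so C4-C9 forms. S1 and N7 are unbonded on the left and bonded on the right as well, so S1-N7 forms. C4-N6 is drawn triple on the left and double on the right, and C9-N7 drops to a single bond. N6 and S1 stay joined, and the product is drawn with no formal charges. The product on the right holds a five-membered ring. Each substituent stays where it was: the methoxymethyl group on C4, the two methyl groups on C9, the trifluoromethyl group on N7.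

The board gives us no energies, and for those we turn to the calculation. The level is B3LYP-D3(BJ)/def2-SVP in the gas phase, the energies are given in electronic energy and a barrier is counted from the complex of the two partners, unless something else is named. Bond orders are Wiberg bond orders in the IAO basis.

We put our pens on C4 and C9, and on S1 and N7, the pairs of atoms that the new bonds join. In the calculation, once 3% of the stretch of the path in which the bonds change lies behind, the electronic energy at B3LYP-D3(BJ)/def2-SVP in the gas phase has come to 11.6 kcal/mol above the complex of the two partners; C4-C9 measures 2.60 Å (bond order 0.06), S1-N7 measures 2.81 Å (0.05).

Where does the transition state lie? The transition state is reached at 39% of the stretch of the path in which the bonds change.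

How high is the top of the climb? The calculation gives a 20.2 kcal/mol barrier above the complex of the two partners, in electronic energy at B3LYP-D3(BJ)/def2-SVP in the gas phase. Beside it stands a 23.0 kcal/mol barrier above the complex of the two partners, in electronic energy at ωB97M-V/def2-TZVP//B3LYP-D3(BJ)/def2-SVP in the gas phase.

Is that transition state early or late? Early or late is judged here by the bond orders: on average the two forming bonds have come 36% of their way at the transition state (early under 40%, late over 60%), which makes it early; the place on the way, in per cent of the stretch, is a second measure. Along the path the bonds change in one stage.

We come back to C4-C9 and S1-N7 on the other side of the top. Along the computed path, once 51% of the stretch of the path in which the bonds change lies behind, the electronic energy at B3LYP-D3(BJ)/def2-SVP in the gas phase has come to 17.2 kcal/mol above the complex of the two partners; C4-C9 measures 1.88 Å (bond order 0.62), S1-N7 measures 2.48 Å (0.42).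

From the point at 51% of that stretch the energy has 34.5 kcal/mol yet to fall to the minimum at the product end of the path. The calculation finds a -17.3 kcal/mol reaction energy between the minima at the two ends of the path, in electronic energy at B3LYP-D3(BJ)/def2-SVP in the gas phase. With the geometries unchanged, a better level, ωB97M-V/def2-TZVP, gives this step a reaction energy of -28.4 kcal/mol.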